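The forecaster thought at once of an insertion: carbon dioxide would enter a carbon-hydrogen bond in one event. The two reactants as drawn are `[H]/N=[CH:3]\OC(N)=O` and `O=[C:6]=[O:5]`. The single product is `[H]/N=[C:3](\OC(N)=O)[C:6](=O)[OH:5]`. Three bonds differ between the two sides. C3-H3 breaks. C6-C3 forms. O5-H3 forms. The four atoms C3, H3, O5 and C6 make up a ring of four atoms at the transition state.

The forecaster reasoned that H3 would be neither acidic nor hydridic, and it reasoned that the electron pair of the breaking bond would be tightly bound to an electron-poor carbon. Carbon dioxide was thought to be a poor electrophile in the absence of a strong nucleophile, and the forecaster judged that C3 would offer no such nucleophile. The forecaster assumed that the nitrogen lone pair and the neighbouring ester oxygen could give some help to the new carbon-carbon bond. In the forecaster's view the hydrogen would have to bridge carbon and oxygen at a sharp angle inside the small ring. The forecaster concluded that the barrier should be beyond anything that heat alone could supply. The forecaster expected the product to lie close in energy to the reactants, and it reasoned that the transition state should therefore be central. For the geometry the forecaster pictured the breaking bond to hydrogen as stretched past its normal length, and it expected the new carbon-carbon bond to be long at that point.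

What does the saddle point look like? The calculation gives C6-C3 at 2.08 Å and O5-H3 at 1.20 Å and C3-H3 at 1.51 Å at the transition state. A word on definitions comes before the electronic picture: bond orders are Wiberg bond orders in the IAO basis and charges are IAO charges, at B3LYP-D3(BJ)/def2-SVP on the data set's geometries. At the saddle point the calculation finds C6-C3 with a bond order of 0.30 at the transition state, O5-H3 with a bond order of 0.39 and C3-H3 with a bond order of 0.31. For the carbon-oxygen bond of carbon dioxide that takes up the hydrogen, the calculation gives C6-O5 with a bond order of 1.43. On how far the carbon-carbon bond has changed: C6-C3 stands at 34% of its change in bond order. For the bond to oxygen, O5-H3 stands at 48% of its change in bond order, and for the breaking bond, C3-H3 stands at 66% of its change in bond order. On the two bonds at C3: at the transition state, C3-H3 is further along than C6-C3. As an average, the three forming and breaking bonds have made 49% of their change in bond order on average at the transition state, and the calculation gives a synchronicity of 0.83 at the transition state. The charges in the ring come out as a charge of 0.06 e on C3 at the transition state, a charge of 0.34 e on H3 and a charge of -0.41 e on O5. The carbon of carbon dioxide carries a charge of 0.66 e on C6.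

How high does this saddle point stand? On the convention for the energies: what follows is electronic energy at B3LYP-D3/TZVP in the gas phase wherever nothing else is named, with each barrier counted from the separate reactants, each as the data set optimised it on its own. The energies are the RGD1 data set's own, at B3LYP-D3/TZVP; the set assigned the saddle point to this reaction with a trained classifier and reports no path followed from it at a DFT level; bond orders and charges are ours, at B3LYP-D3(BJ)/def2-SVP on the data set's geometries. The calculation gives a barrier of 78.7 kcal/mol in electronic energy at B3LYP-D3/TZVP in the gas phase (above the separate reactants, each as the data set optimised it on its own). Between the two sides the calculation gives a 12.3 kcal/mol reaction energy in electronic energy at B3LYP-D3/TZVP in the gas phase (between the molecules of the two sides, each as the data set optimised it on its own). At this level the product lies higher, relative to the separate reactants, than the forecaster expected. For the back reaction the calculation gives a 66.4 kcal/mol reverse barrier in electronic energy at B3LYP-D3/TZVP in the gas phase (above the product as the data set optimised it on its own).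

The verdicts come item by item. On the barrier: the blind forecast of 58.0 kcal/mol for the barrier in electronic energy at B3LYP-D3/TZVP in the gas phase (above the separate reactants, each as the data set optimised it on its own) was 20.7 kcal/mol too low. On the position of the transition state: the blind forecast that the transition state would be central holds: the transition state is central. On the new carbon-carbon bond: the blind forecast of 2.00 Å for C6-C3 at the transition state was 0.08 Å too short, which counts as a hit. On the breaking bond to hydrogen: the forecast of 1.45 Å for C3-H3 was 0.06 Å too short, which counts as a hit.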